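The forecaster's first thought went to the ring of the substrate and to this drawing: `[c:7]1(-c2ccc(cc2)C(N[C@H](C(=O)O)CCCCN(C=O)O)=O)[n:8][n:10][c:9](C)[n:6][n:5]1.C1C[CH:2]=[CH:11]1>>C(=O)(O)[C@@H](NC(c1ccc([C@:7]23[N:5]=[N:6][C@@:9]([C@@H:2]4[C@H:11]2CC4)(C)[N:10]=[N:8]3)cc1)=O)CCCCN(O)C=O`. The forecaster reasoned that C7 and C9 of the tetrazine ring would act as the diene ends toward C2 and C11 of the cyclobutene. The forecaster was shown the structures, the bonds that change, the method and what was asked, and no number.

This is a cycloaddition of an alkene to a tetrazine, as far as the bicycle that still holds nitrogen.

Reading the drawing for myself: C7 carries the aryl ring with the amide chain, C9 carries the methyl group, and C2 and C11 are the alkene carbons of the four-membered ring. C7-C11 and C9-C2 are the new bonds.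

For the barrier, note how the reasoning went. The forecaster judged the cyclobutene to be only a modestly activated partner. It reasoned that the alkene carbons should be somewhat ready to pyramidalise. It argued that the tetrazine would have to pucker out of its plane at a cost in distortion energy. The methyl group should be a weak donor and should slightly deactivate the ring. The aryl group with its amide should be mildly activating. It reasoned that contacts within the bound pair in the gas phase would add to the barrier. The forecaster concluded with a single figure for that barrier.

Then the two forming bonds. The forecaster reasoned that the symmetric alkene should keep the two ends nearly synchronous. It expected a slight asymmetry from the unequal substituents on the tetrazine. It mistook C7 for the more electrophilic carbon because of its acceptor-substituted aryl group, though a conjugated acceptor on one end of a diene makes the far end, here C9, the more electrophilic one. It thought C9 slightly deactivated by methyl donation. The forecaster concluded that C7-C11 should be slightly more advanced and that C9-C2 should be slightly longer.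

Now to the calculation. The energies and structures are those of a neural network potential, OrbMol v2. The potential approximates ωB97M-V with def2-TZVPD. Geometries and energies both carry a correction from a small network trained on related steps at the potential's target DFT level. Barriers are counted from the complex of both partners, in gas-phase electronic energy.

For the height of this step the computation returns a 14.9 kcal/mol barrier. The blind forecast of 16.0 kcal/mol for the barrier turned out 1.1 kcal/mol too high. The whole step comes with a -23.4 kcal/mol reaction energy between the two end minima. Only one starting arrangement and conformer of the partners was followed.

Next, the geometry on each side of the saddle point. GFN2-xTB supplied charges and Wiberg bond orders. In the product the computed structure shows C7-C11 of length 1.55 Å at the path's end and C9-C2 at 1.54 Å at the product end. As drawn, that product also has double bonds at N10-N8 and N5-N6 and a single bond at C11-C2.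

Now the saddle point itself, bond by bond. The new bonds appear as C7-C11 with a bond order of 0.27 at the saddle point and C9-C2 with a bond order of 0.31. The alkene bond of the cyclobutene shows C11-C2 with a bond order of 1.52. Around C7 the ring has N8-C7 with a bond order of 1.24 and C7-N5 with a bond order of 1.23. Around C9 it has C9-N10 with a bond order of 1.23 and C9-N6 with a bond order of 1.22. The two nitrogen-nitrogen links come in as N10-N8 with a bond order of 1.53 and N5-N6 with a bond order of 1.55.

On the partners as wholes, the substrate has taken up electron density at the saddle point, and the cyclobutene has given up electron density at the saddle point.

Now the distances in that same picture. C7-C11 in the transition structure, 2.18 Å, is longer than C9-C2, 2.12 Å. The guess that C7-C11 would be more advanced and C9-C2 longer did not hold. The blind forecast of 2.20 Å for C7-C11 at the saddle turned out 0.02 Å too long. The guess of 2.27 Å for C9-C2 ended up 0.15 Å too long.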